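`C=[C:8]1C[C:3](N)=[N:5][N:6]1N`

Four atoms carry the whole change at the saddle point: C3, N5, N6 and C8 make up the ring of reacting atoms there. The reactant `C=[C:8]1C[C:3](N)=[N:5][N:6]1N` is drawn as a five-membered ring in which N6, bearing an amino group, is joined both to N5 and to C8, the carbon that carries the exocyclic methylene group. C3 bears its own amino group, is double-bonded to N5, and is linked to C8 through one methylene carbon. In the product `C=[C:8]1C[C:3]1(N)/[N:5]=[N:6]/N` that methylene carbon, C3 and C8 are drawn as a three-membered ring, and the nitrogen chain hangs from C3.

Reading one drawing against the other gives the bond changes. C3-C8 forms. N6-C8 breaks. C3-N5 drops to a single bond, and N6-N5 rises to a double bond. The step is thus a ring contraction in which C8 exchanges its nitrogen neighbour for a carbon neighbour.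

The drawings leave two things open. How high is the barrier for such an exchange? How does the number differ when the energy is evaluated anew at another level of theory on the same set of optimised structures?

A convention comes before any energy: barriers are counted from the minimum at the reactant end of the path; unless something else is named they are given in electronic energy, in the gas phase, at B3LYP-D3(BJ)/def2-SVP. For the step as optimised, the calculation finds a barrier in electronic energy above the minimum at the reactant end of the path at B3LYP-D3(BJ)/def2-SVP in the gas phase that comes to 75.7 kcal/mol. The corresponding energy change from reactant to product is a reaction energy in electronic energy between the minima at the two ends of the path at B3LYP-D3(BJ)/def2-SVP in the gas phase that comes to 37.1 kcal/mol.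

Two further treatments of the same structures are available and are taken in turn. The one considered here to begin with yields a barrier in electronic energy above the minimum at the reactant end of the path at M06-2X/def2-TZVP//B3LYP-D3(BJ)/def2-SVP in the gas phase that comes to 82.9 kcal/mol. Expressed as a difference, set against B3LYP-D3(BJ)/def2-SVP, M06-2X/def2-TZVP//B3LYP-D3(BJ)/def2-SVP raises the barrier, counted from the minimum at the reactant end of the path, by 7.3 kcal/mol, both in electronic energy in the gas phase. Between the end points this treatment gives a reaction energy in electronic energy between the minima at the two ends of the path at M06-2X/def2-TZVP//B3LYP-D3(BJ)/def2-SVP in the gas phase that comes to 35.0 kcal/mol.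

The remaining level returns a barrier in electronic energy above the minimum at the reactant end of the path at ωB97M-V/def2-TZVP//B3LYP-D3(BJ)/def2-SVP in the gas phase that comes to 83.3 kcal/mol. Here, set against B3LYP-D3(BJ)/def2-SVP, ωB97M-V/def2-TZVP//B3LYP-D3(BJ)/def2-SVP raises the barrier, counted from the minimum at the reactant end of the path, by 7.6 kcal/mol, both in electronic energy in the gas phase. Its value for the overall change is a reaction energy in electronic energy between the minima at the two ends of the path at ωB97M-V/def2-TZVP//B3LYP-D3(BJ)/def2-SVP in the gas phase that comes to 36.4 kcal/mol.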